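The reaction as drawn, `c1coc([C:1]2=[CH:8][C@@H:3]3O[C@H:4]2[CH:6]=[CH:7]3)n1>>o1[cH:4][cH:6][cH:7][cH:3]1.c1coc([C:1]#[CH:8])n1`, has an oxazole ring on C1, joined through the ring carbon between its oxygen and nitrogen, and a single hydrogen on C8, the other end of the double bond from C1. The step drawn here, read from left to right, is a retro-Diels-Alder loss of an alkyne from a 7-oxanorbornadiene to a furan. The reactant, `[CH:7]1=[CH:6][C@@H:4]2O[C@H:3]1[CH:8]=[C:1]2c1ncco1`, contains six carbons in one six-membered ring, spanned by an oxygen bridge. C3 and C4 are the two bridgehead carbons, each bearing one hydrogen and each bonded to that bridging oxygen. The double bonds lie in the two-carbon links between the bridgeheads, one between C1 and C8 and the other between C6 and C7. Two bonds break, C4-C1 and C3-C8, one at each bridgehead, and both belong to the link that carries the oxazole ring. No new bond joins atoms that stand apart in the reactant. The product side holds two molecules. One is furan, `[cH:7]1[cH:6][cH:4]o[cH:3]1`, a five-membered ring whose oxygen is the bridging oxygen of the reactant. In that ring, C4-C6 and C7-C3 rise to double bonds, and C6-C7 drops to a single bond. The other is the alkyne `[CH:8]#[C:1]c1ncco1`, an oxazole ring with an ethynyl group, in which C8-C1 rises to a triple bond. Both reaction energies are differences between the separate, relaxed molecules of the two sides, product side less reactant side; the level is B3LYP-D3(BJ)/def2-SVP in the gas phase, for geometries and harmonic frequencies too; throughout this class one molecule becomes two. This step's reaction energy: 18.1 kcal/mol in electronic energy, 14.6 kcal/mol with zero-point energy; the correction is -3.5 kcal/mol. Every vibration keeps some energy even at absolute zero, its zero-point energy; two molecules made from one have fewer vibrations together than the one had. Whatever the class, over 8,144 computed steps in which one molecule becomes two, the largest with 24 non-hydrogen atoms, the middle one of the corrections is -3.8 kcal/mol; four in five stay between -5.0 kcal/mol and -2.4 kcal/mol; for any such step of a class not counted here: take 3.8 kcal/mol off its electronic reaction energy; margin 1.4 kcal/mol. In this class by itself 242 steps are counted: a median correction of -3.8 kcal/mol, with four in five from -4.4 kcal/mol to -3.0 kcal/mol; this step lies inside that range. The reaction energy with zero-point energy of a further step of this class is estimated by its electronic reaction energy less 3.8 kcal/mol, the margin being 0.8 kcal/mol, as far as that range reaches from the median; a margin here is on the correction alone, not on the reaction energy's own accuracy. Here the rule by the count of molecules yields 14.3 kcal/mol and the calculation 14.6 kcal/mol: a gap of 0.3 kcal/mol, inside that rule's margin of 1.4 kcal/mol. The class's rule on this step: 18.1 kcal/mol less 3.8 kcal/mol gives 14.3 kcal/mol, 0.3 kcal/mol from the computed 14.6 kcal/mol, inside the class's margin of 0.8 kcal/mol; of the two rules neither lands nearer.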